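Let us put the step on the board: `Br[C:6]1=[CH:4][C@@H:5](c2ccccc2)[N:7]=[N:2][CH2:9]1>>Br[C:6](/[CH:4]=[CH:5]\c1ccccc1)=[CH2:9].[N:7]#[N:2]`. The forecaster thought that this ring should come apart into a conjugated diene and dinitrogen. The step drawn here, read from left to right, is a retro-Diels-Alder loss of dinitrogen from a 3,6-dihydropyridazine to a diene.

Let us read the drawing slowly. The ring has six atoms: C6, C4, C5, N7, N2 and C9. C6 carries the bromine, C5 carries the phenyl group, and C9 is a methylene carbon. C4 and C6 share the ring's carbon-carbon double bond, and N2 and N7 share its nitrogen-nitrogen double bond. On the right-hand side, C5-N7 and C9-N2 are gone, C5-C4 and C6-C9 are double bonds, C4-C6 is a single bond, and the two nitrogens leave as dinitrogen.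

Now we follow the forecaster's argument. The forecaster reasoned that the release of so stable a diatomic should give the step a large driving force. It argued that a conjugated diene extended by the phenyl group should add to that. The forecaster reasoned that so strongly exothermic a step should reach its transition state with moderate stretching of the breaking bonds, and it concluded that the transition state should be early. The forecaster expected a barrier kept down by forming dinitrogen and the diene in one step.

The forecaster judged that the two breaking bonds should differ. It reasoned that the phenyl group should stabilise developing radical or cationic character at C5. C9 was thought to offer no such help as a plain methylene. The forecaster expected C5-N7 to be the longer of the two at the transition state.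

Now we turn to the calculation. Energies are given in electronic energy with zero-point energy at ωB97X-D/def2-TZVP//B3LYP-D3(BJ)/def2-SVP in the gas phase, unless something else is named, and a barrier is counted from the reactant at its lowest located minimum. We begin with the saddle point itself, which has a single imaginary frequency of 477i cm-1. The path has a single stage. Of the stretching of the two breaking bonds in the imaginary mode, C5-N7 makes up 53%, and of the stretching of the two breaking bonds in the imaginary mode, C9-N2 makes up 47%.

We can now write the energies beside the drawing. Across the whole step we have a reaction energy of -39.3 kcal/mol in electronic energy with zero-point energy between the separate, relaxed molecules of the two sides at ωB97X-D/def2-TZVP//B3LYP-D3(BJ)/def2-SVP in the gas phase. For the climb to the saddle point, the calculation gives a 12.1 kcal/mol barrier in electronic energy with zero-point energy above the reactant at its lowest located minimum at ωB97X-D/def2-TZVP//B3LYP-D3(BJ)/def2-SVP in the gas phase. The blind forecast of 26.0 kcal/mol for the barrier in electronic energy with zero-point energy above the reactant at its lowest located minimum at ωB97X-D/def2-TZVP//B3LYP-D3(BJ)/def2-SVP in the gas phase came out 13.9 kcal/mol too high.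

Let us take the geometry one bond at a time. At the phenyl-bearing carbon, the path carries us from a C5-N7 distance of 1.52 Å at the reactant end of the path to a C5-N7 distance of 1.95 Å at the transition state. The forecast of 2.25 Å for C5-N7 came out 0.30 Å too long.

At the methylene end, the path carries us from a C9-N2 distance of 1.50 Å at the reactant end of the path to a C9-N2 distance of 1.72 Å at the transition state. The forecast of 2.05 Å for C9-N2 came out 0.33 Å too long. We can set the pair side by side on the board: C9-N2 at the transition state, 1.72 Å, is shorter than C5-N7, 1.95 Å.

There is one more question for the board: how far has each bond come? We need a convention for that: the bond orders are of Wiberg's kind, in the IAO basis and the charges are IAO charges, at B3LYP-D3(BJ)/def2-SVP. Around the ring we read a C5-N7 bond order of 0.50 at the transition state and a C9-N2 bond order of 0.67. The bond order of C9-N2 at the transition state, 0.67, is larger than that of C5-N7, 0.50. In the carbon framework we read a C5-C4 bond order of 1.26 at the transition state, a C6-C9 bond order of 1.21 and a C4-C6 bond order of 1.58. Between the nitrogens we read an N2-N7 bond order of 2.35. C5-N7 stands at 45% of its change in bond order, and C9-N2 stands at 31% of its change in bond order. On average the two breaking bonds stand at 38% of their change in bond order. The blind forecast that the transition state would be early holds: the saddle point is early.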